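Five atoms make up the ring in which the bonds change, and the labels in the reaction as drawn pick them out: `Br[C:7]#[N+:4][O-:5].C/[CH:3]=[CH:9]/c1ccccc1Cl>>C[C@@H:3]1[O:5][N:4]=[C:7](Br)[C@H:9]1c1ccccc1Cl`. Three of the five, C7, N4 and O5, are the chain of the bromine-bearing reactant, with bromine on C7, a formal plus charge on N4 and a formal minus charge on O5. The other two, C3 and C9, are the alkene carbons of the second reactant. C3 carries the methyl group and a hydrogen, C9 the chlorophenyl ring and a hydrogen. The step drawn here, read from left to right, is a 1,3-dipolar cycloaddition of a nitrile oxide to an alkene.

What I take from the drawing is this. Two bonds form, C7-C9 and O5-C3, and each end of the chain is joined to one alkene carbon. That closes a ring running C3, O5, N4, C7, C9 and back to C3. C7-N4 is drawn triple on the left and double on the right. C9-C3 is drawn double on the left and single on the right. O5-N4 is drawn single on both sides and stays in the ring. Bromine stays on C7, the methyl group on C3 and the chlorophenyl ring on C9, so all three groups end up on ring carbons. Both C3 and C9 are drawn as stereocentres in the product. That is as much as the drawing tells me; what it costs to get there needs the calculation.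

Unless something else is named, barriers are counted from the complex of the two partners and given in electronic energy, in the gas phase, at B3LYP-D3(BJ)/def2-SVP. The bond orders are of Wiberg's kind, in the IAO basis and the charges are IAO charges. The path has a single stage.

Where does the transition state lie? The transition state is reached at 28% of the stretch of the path in which the bonds change. How high is the climb to it? The calculation finds an 11.7 kcal/mol barrier above the complex of the two partners, in electronic energy at B3LYP-D3(BJ)/def2-SVP in the gas phase. A second calculation puts it at a 14.5 kcal/mol barrier above the complex of the two partners, in electronic energy at ωB97M-V/def2-TZVP//B3LYP-D3(BJ)/def2-SVP in the gas phase.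

The atoms to watch are C7 with C9 and O5 with C3: once 28% of the stretch of the path in which the bonds change lies behind, the electronic energy at B3LYP-D3(BJ)/def2-SVP in the gas phase has come to 11.7 kcal/mol above the complex of the two partners; C7-C9 measures 2.26 Å (bond order 0.25), O5-C3 measures 2.37 Å (0.20). How far have the bond changes come at the transition state? Judged by how far the bond changes have come at the transition state, 24% on average (under 40% early, over 60% late), the transition state is early; the per cent of the stretch says where it lies on the way, which is another measure.

Then look again at C7-C9 and O5-C3. Once 98% of the stretch of the path in which the bonds change lies behind, the electronic energy at B3LYP-D3(BJ)/def2-SVP in the gas phase has come to 33.5 kcal/mol below the complex of the two partners; C7-C9 measures 1.57 Å (bond order 0.94), O5-C3 measures 1.61 Å (0.83). The point at 98% of that stretch is not the path's end: its energy stands 8.5 kcal/mol above the minimum at the product end of the path. The calculation gives a -42.0 kcal/mol reaction energy between the minima at the two ends of the path, in electronic energy at B3LYP-D3(BJ)/def2-SVP in the gas phase. This step's reaction energy is better taken from ωB97M-V/def2-TZVP, which on the same geometries gives -52.1 kcal/mol.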